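Student: What happens to this beta-lactam, bond by bond?

Tutor: Begin with the groups on the ring, as drawn in `C[C:2]1(C)[CH2:8][N:1](c2ccc(C#N)cc2)[C:7]1=O>>C[C:2](C)=[CH2:8].N#Cc1ccc([N:1]=[C:7]=O)cc1`: C2 carries two methyl groups, C8 is a methylene carbon, N1 carries a benzene ring with a cyano group para to the nitrogen, and C7 carries the carbonyl oxygen.

The step drawn here, read from left to right, is a [2+2] cycloreversion of a beta-lactam to an alkene and an isocyanate.

On the left stands one molecule, the beta-lactam `C[C:2]1(C)[CH2:8][N:1](c2ccc(C#N)cc2)[C:7]1=O`, with C2, C8, N1 and C7 in its four-membered ring. C2 is a quaternary carbon with no hydrogen on it, and it is the ring carbon next to the carbonyl group. C8 is the ring carbon next to the nitrogen. C7 and N1 are bonded to each other, an amide link inside the ring. On the right stand two molecules, the alkene `[CH2:8]=[C:2](C)C` and the isocyanate `N#Cc1ccc([N:1]=[C:7]=O)cc1`. Two ring bonds break, and they lie opposite each other in the ring. C2-C7 breaks, which parts the quaternary carbon from the carbonyl carbon. C8-N1 breaks, which parts the methylene carbon from the nitrogen. No new pair of atoms is joined on the product side. C2-C8 rises to a double bond, the one double bond of the alkene. N1-C7 rises to a double bond in the isocyanate. Each product takes two of the four ring atoms: C2 and C8 go to the alkene, N1 and C7 to the isocyanate.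

Geometries, harmonic frequencies and energies are all computed at B3LYP-D3(BJ)/def2-SVP in the gas phase; in this class one molecule becomes two; the two reaction energies told here are taken between the separate, relaxed molecules of the two sides, as the product side's energy less the reactant side's; each species counts as an ideal gas at 1 atm, 298.15 K; what is called the entropy term is minus the temperature times the change of entropy: plus where entropy is lost, minus where it is gained. This step's reaction energy is 20.4 kcal/mol in electronic energy and 3.2 kcal/mol in free energy: a correction of -17.2 kcal/mol. -14.2 kcal/mol is the entropy term by itself: splitting one molecule into two trades vibration for translation and rotation; the rest of the correction, -3.0 kcal/mol, is zero-point energy and thermal enthalpy. Over all 8,900 computed steps in which one molecule becomes two, whatever their class, none larger than 27 non-hydrogen atoms, the corrections centre on a median of -15.2 kcal/mol, with four in five between -17.1 kcal/mol and -13.4 kcal/mol; where no class is known, the rule by the count of molecules serves: take 15.2 kcal/mol off the electronic reaction energy and keep a margin of 1.9 kcal/mol. The margin is too narrow for some kinds of splitting, though, which take off about 18 kcal/mol. In this class by itself 46 steps are counted: a median correction of -16.8 kcal/mol, with four in five from -17.9 kcal/mol to -16.2 kcal/mol; this step's own correction lies inside that range. The reaction energy in free energy of a further step of this class is estimated as its electronic reaction energy less 16.8 kcal/mol, the margin being 1.1 kcal/mol (how far that range reaches from its median: at least four in five of the counted steps stay within that margin); a margin here is on the correction alone, not on the reaction energy's own accuracy. For this step the count of molecules alone leads to 5.2 kcal/mol, the calculation to 3.2 kcal/mol: a gap of 2.0 kcal/mol, outside the count's margin of 1.9 kcal/mol. By the class's rule the estimate is 20.4 kcal/mol less 16.8 kcal/mol, or 3.6 kcal/mol: a gap of 0.4 kcal/mol to the computed 3.2 kcal/mol, inside that rule's margin of 1.1 kcal/mol; on this step the class's rule is the closer of the two.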